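`FC(F)[C:9]1=[CH:2]CCC1.C[C:4](=[O:8])[O:3][OH:6]>>FC(F)[C@@:9]12CCC[C@@H:2]1[O:6]2.C[C:4]([OH:8])=[O:3]`

`FC(F)(F)[C:9]1=[CH:2]CCC1.C[C:4](=[O:8])[O:3][OH:6]>>FC(F)(F)[C@:9]12CCC[C@H:2]1[O:6]2.C[C:4]([OH:8])=[O:3]`

The two reactions drawn here belong to one class: read from left to right, each is an epoxidation of an alkene by a peracid (the Prilezhaev reaction).

Same in both members: the oxidant is peroxyacetic acid. Its C4 carries a methyl group, a double bond to O8 and a single bond to O3, and the peroxide link O3-O6 ends in O6-H6. The alkene is a five-membered carbocycle with its one ring double bond between C9 and C2. C2 bears a single hydrogen and C9 bears the substituent. Three new bonds are drawn: C9-O6, C2-O6 and H6-O8. Two bonds break: O6-H6 and O6-O3. C9-C2 drops to a single bond, O3-C4 rises to a double bond and C4-O8 drops to a single bond. The one change sits on C9, an atom of the reacting double bond that takes on the new bond to O6. The difluoromethyl member has a difluoromethyl group there, its carbon holding two fluorines and a hydrogen. The trifluoromethyl member has a trifluoromethyl group there, its carbon holding three fluorines. Each reaction gives an epoxide: C9, C2 and O6 make a three-membered ring fused to the carbocycle, with the substituent still on C9. The second product is acetic acid, with the former H6 now on O8 and O3 as its carbonyl oxygen.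

Which barrier is the lower is said only for gaps over 1.0 kcal/mol; each structure is optimised at B3LYP-D3(BJ)/def2-SVP, and the harmonic frequencies are computed on it at the same level; every barrier below is computed at B3LYP-D3(BJ)/def2-SVP in the gas phase; the zero of both barriers is the separated molecules; the zero-point-corrected energy is the electronic energy plus the zero-point energy of the harmonic vibrations.

The difluoromethyl member's barrier stands at 10.3 kcal/mol and the trifluoromethyl member's at 12.4 kcal/mol in electronic energy; the difluoromethyl member's is the lower by 2.1 kcal/mol.

In the zero-point-corrected energy one finds a barrier of 9.7 kcal/mol for the difluoromethyl member and of 11.6 kcal/mol for the trifluoromethyl member: the two lie 1.9 kcal/mol apart, and the difluoromethyl member has the lower barrier.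

The barriers move by -0.6 kcal/mol for the difluoromethyl member and by -0.8 kcal/mol for the trifluoromethyl member between electronic energy and the zero-point-corrected energy; the gap, the trifluoromethyl member's barrier less the difluoromethyl member's, goes from +2.1 kcal/mol to +1.9 kcal/mol: a move of 0.2 kcal/mol.

Taking the counted pairs of the class together, 551 pairs of 404 reactions, 0.2 kcal/mol is the median size of a barrier's move and 0.1 kcal/mol that of a gap's; eight of ten gaps move by 0.3 kcal/mol or less; of the 390 pairs whose gap is called in electronic energy, the order is kept in the zero-point-corrected energy by 380, turned round by none and too close to call for 10; this pair is one of those counted.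

Where a further pair of the class comes in, carry the gap over from electronic energy to the zero-point-corrected energy unchanged and allow 0.3 kcal/mol, which covers eight cases of ten; the barriers themselves move at least twice as far: 0.2 kcal/mol in the median against 0.1 kcal/mol; the 0.3 kcal/mol comes from the spread of the gaps' moves and holds nothing of the error of the harmonic treatment.

With 0.2 kcal/mol, the move of this pair's gap lies within the 0.3 kcal/mol that eight of ten keep; and the order stands: the lower barrier is the difluoromethyl member's in electronic energy and in the zero-point-corrected energy.

How often such an estimate holds was counted on some computed cases of the class; for further cases it may hold less often.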